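Question: for the step `C[C:7]#[N+:1][CH-:4]/[C:9](C)=[C:3](/c1c(F)c(F)c(F)c(F)c1F)[CH3:10]>>C/[CH:7]=[N:1]/[CH:4]=[C:9](/C)[C:3](c1c(F)c(F)c(F)c(F)c1F)=[CH2:10]`, what do the other levels of theory do to the barrier and the reaction energy once the geometries are fixed?

H10-C7 forms and H10-C10 breaks. H10 starts on the methyl carbon C10, which is bonded to C3, and it ends on C7, which is bonded to N1. The chain between the two ends runs through C3, C9, C4 and N1, and the ring with five fluorine atoms stays on C3 in reactant and product alike. C10-C3 rises to a double bond, C3-C9 drops to a single bond, C9-C4 rises to a double bond and N1-C7 drops from a triple to a double bond. The formal charges on N1 and C4 of the reactant are gone in the product. As drawn, from left to right, this step is a [1,6] shift of hydrogen from a methyl group, cis to the dipole on the far carbon of the vinyl group, to the nitrile carbon of a C-vinyl nitrile ylide, giving a 2-azatriene.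

The saddle point and the minima on both sides were optimised at B3LYP-D3(BJ)/def2-SVP in the gas phase, and every other level here is a single point on those geometries. What does each of these levels do to the barrier? How high does the barrier stand at each one, and what reaction energy comes with it? Throughout, the setting, unless another is named: electronic energy, B3LYP-D3(BJ)/def2-SVP, the gas phase, with a barrier measured from the reactant at its lowest located minimum.

Take the dispersion term on its own. At B3LYP-D3(BJ)/def2-SVP, in electronic energy, the D3(BJ) dispersion term lowers the barrier, counted from the reactant at its lowest located minimum, by 1.7 kcal/mol. For the first of the other single points, set against B3LYP-D3(BJ)/def2-SVP, M06-2X/def2-TZVP//B3LYP-D3(BJ)/def2-SVP raises the barrier, counted from the reactant at its lowest located minimum, by 3.8 kcal/mol; both barriers are in electronic energy in the gas phase. As for the next single point, set against B3LYP-D3(BJ)/def2-SVP, PBE0-D3(BJ)/def2-SVP//B3LYP-D3(BJ)/def2-SVP lowers the barrier, counted from the reactant at its lowest located minimum, by 1.6 kcal/mol; both barriers are in electronic energy in the gas phase. The one after it gives a shift of its own: set against B3LYP-D3(BJ)/def2-SVP, PBE0-D3(BJ)/def2-TZVP//B3LYP-D3(BJ)/def2-SVP moves the barrier, counted from the reactant at its lowest located minimum, by 0.6 kcal/mol: the two values count as about the same; both barriers are in electronic energy in the gas phase. To close this round, set against B3LYP-D3(BJ)/def2-SVP, ωB97X-D/def2-TZVP//B3LYP-D3(BJ)/def2-SVP raises the barrier, counted from the reactant at its lowest located minimum, by 1.8 kcal/mol; both barriers are in electronic energy in the gas phase.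

Now the barriers themselves, level by level. With the saddle point and the minima on both sides kept as optimised at B3LYP-D3(BJ)/def2-SVP, the barrier in electronic energy above the reactant at its lowest located minimum in the gas phase comes to 12.4 kcal/mol at B3LYP-D3(BJ)/def2-SVP, 14.1 kcal/mol at B3LYP/def2-SVP, 16.2 kcal/mol at M06-2X/def2-TZVP, 10.8 kcal/mol at PBE0-D3(BJ)/def2-SVP, 11.8 kcal/mol at PBE0-D3(BJ)/def2-TZVP and 14.2 kcal/mol at ωB97X-D/def2-TZVP.

The reaction energies remain, from the reactant to the product. The step comes with a -21.2 kcal/mol reaction energy in electronic energy between the reactant and the product, each at its lowest located minimum at B3LYP-D3(BJ)/def2-SVP in the gas phase. The first single point gives a -19.5 kcal/mol reaction energy in electronic energy between the reactant and the product, each at its lowest located minimum at B3LYP/def2-SVP//B3LYP-D3(BJ)/def2-SVP in the gas phase. For the next one the calculation finds a -23.5 kcal/mol reaction energy in electronic energy between the reactant and the product, each at its lowest located minimum at M06-2X/def2-TZVP//B3LYP-D3(BJ)/def2-SVP in the gas phase. The step then carries a -20.7 kcal/mol reaction energy in electronic energy between the reactant and the product, each at its lowest located minimum at PBE0-D3(BJ)/def2-SVP//B3LYP-D3(BJ)/def2-SVP in the gas phase. The following single point yields a -22.0 kcal/mol reaction energy in electronic energy between the reactant and the product, each at its lowest located minimum at PBE0-D3(BJ)/def2-TZVP//B3LYP-D3(BJ)/def2-SVP in the gas phase. The closing value is a -24.5 kcal/mol reaction energy in electronic energy between the reactant and the product, each at its lowest located minimum at ωB97X-D/def2-TZVP//B3LYP-D3(BJ)/def2-SVP in the gas phase.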